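`CC/[C:1]([C:9](C)=[O:8])=[C:2](\C)[CH3:6]`

The bond to make is H6-O8 and the bond to break is H6-C6, in this reaction: `CC/[C:1]([C:9](C)=[O:8])=[C:2](\C)[CH3:6]>>CC/[C:1](=[C:9](\C)[OH:8])[C:2](C)=[CH2:6]`. The step drawn here, read from left to right, is a [1,5] sigmatropic shift of hydrogen from a methyl group, cis to the carbonyl group, to the oxygen of an enone or enal, giving a dienol. On the left stands an enone. C9 carries the carbonyl oxygen O8 and a methyl group, and it is joined to C1. C1 carries an ethyl group and is double-bonded to C2. C2 carries two methyl groups, and one of them is C6, which holds H6. On the right stands a dienol. H6 passes from C6 to O8, and O8 becomes the oxygen of a hydroxyl group on C9. C9-O8 drops to a single bond and C1-C9 rises to a double bond. C2-C1 drops to a single bond and C6-C2 rises to a double bond, with C6 now a methylene end. The energies are electronic, in the gas phase; one set of geometries, optimised at B3LYP-D3(BJ)/def2-SVP, serves both levels; reaction energies are differences between the reactant and the product, each at its lowest located minimum. For this step the calculation gives a reaction energy of 7.7 kcal/mol at M06-2X/def2-TZVP and of 9.1 kcal/mol at ωB97M-V/def2-TZVP; the shift is +1.4 kcal/mol. For this class (153 counted steps), the shift has its median at +1.8 kcal/mol; +1.5 kcal/mol to +2.0 kcal/mol holds eight of ten; this step is among those counted and lies under that span. With a further step of this class in hand, its reaction energy at M06-2X/def2-TZVP plus 1.8 kcal/mol stands for the one at ωB97M-V/def2-TZVP, allowing 0.3 kcal/mol, that span's farthest reach from its median; that margin is on the change of level alone. On this step: 7.7 kcal/mol plus 1.8 kcal/mol gives 9.5 kcal/mol; at ωB97M-V/def2-TZVP the calculation gives 9.1 kcal/mol, 0.4 kcal/mol away, outside the margin.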